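What sits on the reacting atoms here? Look at the reaction as drawn: `C[CH2:7][OH:6].CC(C)(C)OC[CH:8]=[O:5]>>C[CH:7]=[O:6].CC(C)(C)OC[CH2:8][OH:5]`. As drawn, from left to right, this step is an uncatalysed transfer of two hydrogens from an alcohol to a carbonyl group.

Start on the left with the alcohol, ethanol. Its carbon C7 carries a methyl group, the hydroxyl oxygen O6 and two hydrogens, one of them named H7, and O6 carries H6. What about the second molecule? It is an aldehyde: C8 is double-bonded to O5 and carries one hydrogen and a methylene group, and that methylene group is joined to an ether oxygen with a tert-butyl group on it. Which bonds change? H7 passes from C7 to C8: H7-C7 breaks and H7-C8 forms. H6 passes from O6 to O5: O6-H6 breaks and H6-O5 forms. And between the heavy atoms? C7-O6 rises to a double bond, which makes the ethanol into acetaldehyde. C8-O5 drops to a single bond, and C8 now carries two hydrogens and the hydroxyl group of O5.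

Each barrier stands above the separated molecules; the structures are the gas-phase ones throughout, and a solvent model is laid on them in single-point calculations; barriers are told in electronic energy, at B3LYP-D3(BJ)/def2-SVP. The barrier of this step is 16.5 kcal/mol in the gas phase, 17.8 kcal/mol in a conductor-like polarizable continuum model of toluene, and the shift is +1.3 kcal/mol. Looking at all 249 counted steps of this class, this change of medium moves the barrier by +1.4 kcal/mol in the median; +1.0 kcal/mol to +1.7 kcal/mol covers eight of ten steps; this step, itself counted, lies within that span. Turning to a further step of this class, the class's rule gives that step's barrier in the conductor-like model of toluene as the one in the gas phase plus 1.4 kcal/mol, in most cases within 0.4 kcal/mol, the farthest that the span runs from its median; no error of a continuum model is in that margin, only the spread of the shift. Worked through for this step, 16.5 kcal/mol plus 1.4 kcal/mol equals 17.9 kcal/mol; in the conductor-like model of toluene the calculation finds 17.8 kcal/mol, a distance of 0.1 kcal/mol, inside the margin; with nothing added the gap would be 1.3 kcal/mol.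

How often such an estimate holds was counted on some computed cases of the class; for further cases it may hold less often.

On the same geometries the more reliable ωB97M-V/def2-TZVP gives this step a gas-phase barrier of 25.3 kcal/mol.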